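I read the two drawings side by side. The hydroxy member is `C=[C:3](/[C:4](O)=[N:6]/C)[CH2:1]C`, the amino member is `C=[C:3](/[C:4](N)=[N:6]/C)[CH2:1]C`. Everything is the same but the group on C4. In one it is a hydroxy group, in the other an amino group.

Where does C4 sit? C4 is bonded to C3 and to N6. C3 carries the ethyl group through C1, and it also carries a terminal methylene group. N6 carries a methyl group. In the product, for the hydroxy member `C=[C:3]=[C:4](O)[N:6](C)[CH2:1]C`, the ethyl group stands on nitrogen. I list the changes. C1-N6 forms. C1-C3 breaks. As drawn, C4-C3 rises to a double bond and C4-N6 drops to a single bond. The reacting atoms C1, C3, C4 and N6 form a ring of four atoms at the saddle point. The varied group sits on a ring atom that makes and breaks no bond itself, next to both atoms between which C1 changes place.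

What do I want to know? How high is each barrier? How long are the two bonds to C1 at each saddle point? What charge sits on C3, the atom that gives up C1?

I need an energy convention now: what follows is electronic energy at B3LYP-D3/TZVP in the gas phase wherever nothing else is named, with each barrier counted from the reactant as the data set optimised it on its own. The energies are the RGD1 data set's own, at B3LYP-D3/TZVP; the set assigned each saddle point to its reaction with a trained classifier and reports no path followed from any of them at a DFT level; bond orders and charges are ours, at B3LYP-D3(BJ)/def2-SVP on the data set's geometries.

On the barriers, the computed answer is that from the amino member to the hydroxy member the barrier in electronic energy at B3LYP-D3/TZVP in the gas phase (above the reactant as the data set optimised it on its own) goes up by 2.2 kcal/mol, from 94.9 kcal/mol to 97.1 kcal/mol.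

Now the saddle points. A word on terms: by bond order is meant the Wiberg bond order in the IAO basis, by charge the IAO charge, at B3LYP-D3(BJ)/def2-SVP on the data set's geometries. C3 is a neighbour of C4, and I take its bond to C1 next. The hydroxy member shows a C1-C3 distance of 2.40 Å at the transition state of the hydroxy member. The amino member shows a C1-C3 distance of 2.37 Å at the transition state of the amino member. How does each member's breaking bond stand against its forming bond? For the hydroxy case, at the transition state of the hydroxy member, C1-N6 is less advanced than C1-C3. For the amino case, C1-C3 is further along than C1-N6 at the transition state of the amino member.

Next the charge on the carbon that C1 leaves. I find -0.26 e on C3 at the transition state of the hydroxy member, and -0.24 e on C3 at the transition state of the amino member. For the remaining quantities, the two members are about the same in the C1-N6 distance, the charge on C1 and the charge on N6, all at the transition state.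

Where does the saddle point stand between the two sides? In the calculation, the transition state is central in both members.

What remains is the product side: the reaction energy in electronic energy at B3LYP-D3/TZVP in the gas phase (between the molecules of the two sides, each as the data set optimised it on its own) for the hydroxy member, 32.2 kcal/mol, is higher than that for the amino member, 31.1 kcal/mol.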